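The phenyl member is drawn as `C[C:4](=O)[O:9]/[CH:6]=[CH:3]\[C:8](c1ccccc1)=[O:2]>>C[C:4](=O)[O:2]/[C:8](c1ccccc1)=[CH:3]\[CH:6]=[O:9]`, the 2-pyridyl member as `C[C:4](=O)[O:9]/[CH:6]=[CH:3]\[C:8](c1ccccn1)=[O:2]>>C[C:4](=O)[O:2]/[C:8](c1ccccn1)=[CH:3]\[CH:6]=[O:9]`. As drawn, from left to right, either reaction is a 1,5-shift of an acyl group between the two oxygens of an enol ester of a 1,3-dicarbonyl compound.

The reacting chain is common to the phenyl member and the 2-pyridyl member. An acetyl group, with its carbonyl carbon C4, sits on the enol oxygen O9; O9 is bonded to C6, C6 is double-bonded to C3, C3 is bonded to C8, and C8 is a ketone carbon, double-bonded to O2. In both members O2-C4 forms and O9-C4 breaks. Along the chain, O2-C8 drops to a single bond, C8-C3 rises to a double bond, C3-C6 drops to a single bond, and C6-O9 rises to a double bond. The one group that differs is the ring on C8: a phenyl ring in the phenyl member and, in the 2-pyridyl member, a pyridine ring bonded through the carbon next to its nitrogen. C8 stands directly next to O2, the oxygen that receives the acetyl group, and the atoms of the ring carry no labels. Each product has the acetyl group on O2, with C8 as the enol carbon that bears the ring, and C6 and O9 as the carbon and oxygen of an aldehyde.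

The numbers compared are barriers at B3LYP-D3(BJ)/def2-SVP in the gas phase; either member's barrier starts from the reactant at its lowest located minimum; which barrier is the lower is said only for gaps over 1.0 kcal/mol; both kinds of energy rest on the geometries computed at B3LYP-D3(BJ)/def2-SVP, and the harmonic frequencies are computed there too; zero-point-corrected means that the zero-point energy of the harmonic vibrations is added to the electronic energy. The phenyl member comes to a barrier of 13.1 kcal/mol in electronic energy, the 2-pyridyl member to one of 14.4 kcal/mol, a gap of 1.3 kcal/mol with the phenyl member as the lower. The barriers in the zero-point-corrected energy are 12.5 kcal/mol for the phenyl member and 13.8 kcal/mol for the 2-pyridyl member; the gap is 1.3 kcal/mol, and the lower barrier is the phenyl member's. From electronic energy to the zero-point-corrected energy the phenyl member's barrier moves by -0.6 kcal/mol and the 2-pyridyl member's by -0.6 kcal/mol: taken as the 2-pyridyl member's barrier less the phenyl member's, the gap is +1.3 kcal/mol before the change and after, no move to the tenth. With 311 pairs of 235 reactions of this class counted, barriers move by 0.6 kcal/mol in the median, gaps by 0.2 kcal/mol, each taken without its sign; in eight of ten pairs the gap moves by 0.3 kcal/mol at most; 175 of the pairs have a gap that is called in electronic energy: in the zero-point-corrected energy the order is kept in 168 of these, turned round in none and too close to call in 7; the count holds this pair too. Turning to a further pair of the class, carry the gap over from electronic energy to the zero-point-corrected energy unchanged and allow 0.3 kcal/mol, which covers eight cases of ten; the barriers themselves move at least twice as far: 0.6 kcal/mol in the median against 0.2 kcal/mol; these numbers are on the change of the kind of energy alone, not on how true the harmonic treatment is. This pair's gap moves by 0.0 kcal/mol, within the 0.3 kcal/mol that eight of ten keep; the order of the two holds, with the phenyl member the lower in electronic energy as in the zero-point-corrected energy.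

How often such an estimate holds was counted on some computed cases of the class; for further cases it may hold less often.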